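Notes on this one, for later use. The reactant is `CO[C@@H:5]1[C:7](=O)[CH:9]=[C:1]1c1cccnc1`. A methoxy group sits on C5, bound through its oxygen; C5 also carries one hydrogen and is the stereocentre of the molecule. On one side C5 is bonded to C7, the carbonyl carbon, and on the other to C1, which carries a pyridine ring. That ring is attached through a carbon with one ring carbon between it and the ring nitrogen. C9 carries one hydrogen, is single-bonded to C7 and double-bonded to C1. Going round the ring, the atoms run C5, C7, C9, C1, and back to C5.

So the skeleton is a four-membered ring ketone with one carbon-carbon double bond in the ring, plus the methoxy group and the pyridine ring as its two substituents.

The reaction is a single ring-opening step. C7-C5 breaks, and that is the one bond lost outright. C1-C5 rises to a double bond. C9-C1 drops to a single bond. C7-C9 rises to a double bond.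

The product is `CO/[CH:5]=[C:1](/c1cccnc1)[CH:9]=[C:7]=O`, an open-chain ketene. C7 keeps its oxygen and now has double bonds to both that oxygen and C9. C9 keeps its hydrogen. C1 keeps the pyridine ring, and C5 keeps the methoxy group and its hydrogen. C5 is a stereocentre no longer; the stereochemistry now lies in the double bond at C5, across which the methoxy group and the pyridine ring stand on opposite sides, with the methoxy group on the same side as C9. The four carbons of the old ring now form a chain running C5, C1, C9, C7, with the oxygen at the C7 end.

As drawn, this reaction is an electrocyclic ring opening of a cyclobutenone to a vinylketene; a card of that class is counted over 59 such reactions that we have computed ourselves, each with a path that joins its two ends; all of them are computed here along the path that forms the new stereogenic double bond in the (E) form, and have an aryl or hetaryl group as their varied group. Energies are electronic energies at ωB97M-V/def2-TZVP//B3LYP-D3(BJ)/def2-SVP in the gas phase; a barrier counts from the minimum at the reactant end of the path. The card's median barrier is 29.2 kcal/mol, and eight of ten of its barriers lie between 24.1 kcal/mol and 37.2 kcal/mol. How far such an estimate carries, the members show: left out in turn and given the median of the others, they are missed by 4.5 kcal/mol on the mean; for 20% of them the estimate lies within two kcal/mol. For this reaction the estimate, the median of the other members, is 29.1 kcal/mol. The calculation gives a barrier of 37.4 kcal/mol. This barrier lies over the upper end of the span in which eight of ten of the card's barriers lie. The estimate missed by 8.3 kcal/mol, too low; that is larger than the card's mean error of 4.5 kcal/mol. At the saddle point, C7-C5 measures 2.11 Å to 2.17 Å in eight of ten of the card's reactions, 2.13 Å by the card's estimate and 2.12 Å in the calculation. As judged by how far its bonds have changed, the saddle point is central.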